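`C/[C:5]([C:9]#N)=[N:6]/[CH:8]=[CH:3]\C`

Student: This step carries a cyano group from one carbon to another; how far apart do its barriers from two kinds of calculation lie, and what do I allow for on a next step like it?

Tutor: C3-C9 has to be made and C5-C9 has to be broken in `C/[C:5]([C:9]#N)=[N:6]/[CH:8]=[CH:3]\C>>C[C-:5]=[N+:6]=[CH:8][CH:3](C)[C:9]#N`. The class of this step gathers steps that start from one molecule, drawn from a public data set and recomputed alike, in each of which, as here, a carbon-carbon bond forms, a carbon-carbon bond breaks, a carbon-nitrogen single bond becomes a double bond and a carbon-carbon double bond becomes a single bond. For the class it counts which bonds change and which of them share an atom, nothing else in the molecule; no member has more than 9 non-hydrogen atoms.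

The reactant is an open chain with no ring. Four of its atoms stand in a row, C3, C8, N6 and C5, joined by a double bond, a single bond and a double bond. C3 carries a methyl group and one hydrogen, and C8 carries one hydrogen. N6 has only its two chain neighbours. C5 carries a methyl group and the cyano group, attached through C9, and has no hydrogen. C3 stands three bonds from C5 along the chain, and the cyano group passes between these two ends. In the same step, C8-C3 drops to a single bond and C8-N6 rises to a double bond. In the product, C3 bears a methyl group, one hydrogen and the cyano group. N6 bears a formal positive charge between two double bonds, and C5, left with its methyl group, bears a formal negative charge.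

Electronic energies in the gas phase, barriers from the minimum at the reactant end of the path; both levels on geometries from B3LYP-D3(BJ)/def2-SVP. This step's barrier reads 52.7 kcal/mol at B3LYP-D3(BJ)/def2-SVP and 56.8 kcal/mol at ωB97M-V/def2-TZVP, a move by +4.1 kcal/mol. That move has a median of +5.1 kcal/mol in its class (38 steps computed alike) and runs from +2.8 kcal/mol to +7.4 kcal/mol in eight of ten: this step lies inside that span. The barrier at ωB97M-V/def2-TZVP of a next step computed alike is estimated by its barrier at B3LYP-D3(BJ)/def2-SVP with the class's median added, give or take 2.3 kcal/mol: eight of ten or more of the counted steps lay inside. This step itself: 52.7 kcal/mol at B3LYP-D3(BJ)/def2-SVP against 56.8 kcal/mol at ωB97M-V/def2-TZVP, 4.1 kcal/mol apart; with the median added 57.8 kcal/mol, 1.0 kcal/mol apart: within the allowance. The 38 steps counted include this step.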